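`COC/[CH:6]=[CH:1]/[CH:4]=[CH2:7].C1COC([CH:9]=[O:2])O1`

Notes for later, on one ring closure in five versions. The only thing that varies is the group on C6: methoxymethyl, methyl, fluoro, methylthio or 2-furyl. The aldehyde partner `O=CC1OCCO1` stays as it is in all five.

Here is the methoxymethyl case drawn out with labels, to keep the atom numbers in front of me: `COC/[CH:6]=[CH:1]/[CH:4]=[CH2:7].C1COC([CH:9]=[O:2])O1>>COC[C@H:6]1[CH:1]=[CH:4][CH2:7][O:2][C@H:9]1C1OCCO1`. Reading it forward, C6 and C7 are the two ends of the diene, and C9 and O2 are the carbon and the oxygen of the aldehyde. C6-C9 forms and C7-O2 forms, two new bonds, and the reacting atoms make a ring of six atoms at the transition state. In the product, `COC[C@H:6]1[CH:1]=[CH:4][CH2:7][O:2][C@H:9]1C1OCCO1`, C1-C4 rises to a double bond. C6-C1 drops to a single bond, C4-C7 drops to a single bond, and C9-O2 drops to a single bond.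

Now, where the variation sits. The group hangs directly on C6, a reacting atom, and ends up on the new ring next to C9, which carries the ring with two oxygens. C7, at the other end of the diene, is a bare methylene in all five. By the atom attached to C6, the members split into two groups. Carbon is attached in methoxymethyl `[CH2:7]=[CH:4]/[CH:1]=[CH:6]/COC`, methyl `[CH2:7]=[CH:4]/[CH:1]=[CH:6]/C` and 2-furyl `[CH2:7]=[CH:4]/[CH:1]=[CH:6]/c1ccco1`; a heteroatom is attached in fluoro `[CH2:7]=[CH:4]/[CH:1]=[CH:6]/F` and methylthio `[CH2:7]=[CH:4]/[CH:1]=[CH:6]/SC`. Within the carbon group, 2-furyl is the one with a ring attached, and methoxymethyl has its oxygen one carbon away from C6.

Open questions: how high is the barrier for each member, does the split by attached atom show up anywhere, and which other quantity changes from member to member along with the barrier?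

Convention for everything that comes: unless something else is named, barriers are counted from the separated molecules and given in electronic energy, in the gas phase, at ωB97M-V/def2-TZVP//B3LYP-D3(BJ)/def2-SVP. For the two with an open carbon chain on C6, the calculation finds that the barrier in electronic energy above the separated molecules at ωB97M-V/def2-TZVP//B3LYP-D3(BJ)/def2-SVP in the gas phase for the methoxymethyl member, 19.6 kcal/mol, and that for the methyl member, 20.4 kcal/mol, are about the same. The pair with a heteroatom on C6 comes next: the barrier in electronic energy above the separated molecules at ωB97M-V/def2-TZVP//B3LYP-D3(BJ)/def2-SVP in the gas phase for the fluoro member, 20.8 kcal/mol, and that for the methylthio member, 20.5 kcal/mol, are about the same. That leaves a barrier of 20.8 kcal/mol in electronic energy above the separated molecules at ωB97M-V/def2-TZVP//B3LYP-D3(BJ)/def2-SVP in the gas phase for the 2-furyl member. All five lie within a range of 1.2 kcal/mol between the lowest and the highest value of the barrier in electronic energy above the separated molecules at ωB97M-V/def2-TZVP//B3LYP-D3(BJ)/def2-SVP in the gas phase in the series.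

What else moves from member to member? One quantity at a time, the reaction energy first. In rising order of the reaction energy in electronic energy between the separate, relaxed molecules of the two sides at ωB97M-V/def2-TZVP//B3LYP-D3(BJ)/def2-SVP in the gas phase: the methylthio member, -29.5 kcal/mol, and the methyl member, -29.4 kcal/mol, and the methoxymethyl member, -29.3 kcal/mol, and the fluoro member, -28.9 kcal/mol, about the same; the 2-furyl member, -24.5 kcal/mol.

Now a geometry question: how long is C7-O2 at the saddle point? In rising order of the length of C7-O2 at the transition state: the 2-furyl member, 1.95 Å, and the methylthio member, 1.96 Å, about the same; the methoxymethyl member, 2.02 Å, and the methyl member, 2.04 Å, about the same; the fluoro member, 2.09 Å.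

Next, the bond orders. Bond orders are Wiberg bond orders in the IAO basis, at B3LYP-D3(BJ)/def2-SVP. How far have the two forming bonds come? With the fluoro group on C6, C6-C9 has covered 47% of the way to its product bond order at the transition state of the fluoro member, and C7-O2 has covered 34% of the way to its product bond order. With 2-furyl on C6, C6-C9 has covered 46% of the way to its product bond order at the transition state of the 2-furyl member, and C7-O2 has covered 43% of the way to its product bond order. For the remaining three: the two forming bonds have made 44% of their change in bond order on average at the transition state of the methylthio member; the two forming bonds have made 41% of their change in bond order on average at the transition state of the methoxymethyl member; the two forming bonds have made 42% of their change in bond order on average at the transition state of the methyl member.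

Where does the saddle point sit on the path? The transition state is central in all five members.

One quantity remains: how evenly do the bonds change? The optimised structures carry a synchronicity of 0.96 at the transition state of the 2-furyl member, a synchronicity of 0.95 at the transition state of the methylthio member and a synchronicity of 0.89 at the transition state of the methoxymethyl member. Beside these stand a synchronicity of 0.86 at the transition state of the methyl member and a synchronicity of 0.83 at the transition state of the fluoro member.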